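`O=[C:2]1[CH2:8][C:6](C2CCC2)=[C:5](Cl)[CH2:3][O:4]1`

Take the two bonds that have to break, C8-C2 and C3-O4, and keep them in view as you read this reaction: `O=[C:2]1[CH2:8][C:6](C2CCC2)=[C:5](Cl)[CH2:3][O:4]1>>O=[C:2]=[O:4].Cl[C:5]([C:6](C1CCC1)=[CH2:8])=[CH2:3]`. As drawn, from left to right, this step is a retro-hetero-Diels-Alder loss of carbon dioxide from a 3,6-dihydro-2-pyranone to a diene.

Let us go through it atom by atom. What do you have on the left? You have `O=[C:2]1[CH2:8][C:6](C2CCC2)=[C:5](Cl)[CH2:3][O:4]1`, one six-membered ring built from C2, C8, C6, C5, C3 and O4. Walk round it with me. C2 carries the carbonyl oxygen and is bonded to O4, which gives you an ester group inside the ring. O4 is bonded to C3, and C3 to C5. C5 is joined to C6 by the ring's one carbon-carbon double bond. C6 is bonded to C8, and C8 takes you back to C2.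

What sits on these atoms? C8 and C3 are both methylene carbons, each with two hydrogens. C5 bears the chlorine. C6 bears a cyclobutyl group, a four-membered carbon ring attached through one of its carbons. So the two methylene carbons flank a double bond with one substituent at each end, chlorine on the side of C3 and cyclobutyl on the side of C8.

And on the right? You have two molecules. One is `O=[C:2]=[O:4]`, carbon dioxide, with C2 in the middle, O4 on one side and the carbonyl oxygen on the other. The other is `Cl[C:5]([C:6](C1CCC1)=[CH2:8])=[CH2:3]`, a diene in which C3 and C8 are the two methylene ends and C5 and C6 are the inner carbons.

Now do the bookkeeping. C8-C2 breaks. C3-O4 breaks. O4-C2 rises to a double bond. C8-C6 rises to a double bond. C5-C3 rises to a double bond. C6-C5 drops to a single bond. Does any bond form between atoms that were apart? None does: the four other changes all sit on bonds already drawn in the ring. The chlorine stays on C5, and the cyclobutyl group stays on C6.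

Energies are electronic, at B3LYP-D3(BJ)/def2-SVP in the gas phase, counted from the minimum at the reactant end of the path; how far a bond has come means the share made of its change in Wiberg bond order between the path's two ends. The barrier comes to 39.7 kcal/mol, the reaction energy to -0.6 kcal/mol. At the saddle point C8-C2 measures 1.74 Å (bond order 0.65) and C3-O4 measures 2.20 Å (bond order 0.28). There the two breaking bonds have come 52% of their way on the mean; in its class, 409 steps computed alike, the median is 53% and eight of ten lie between 50% and 56%: this step lies inside that span. These steps split at their median reaction energy, -0.4 kcal/mol: the half with the lower reaction energies has its saddle points at a median of 53%, the other half at 54%: within a point of each other: in this class the two halves do not part; this step is of the half with the lower reaction energies. Three classes, computed alike and ordered by their median reaction energies, each with that median and, behind it, the median of how far the bonds have come at its saddle points: 223 steps of the kind a 1,3-dipolar cycloaddition of a nitrone to an alkyne: -43.3 kcal/mol, 31%; 54 steps of the kind a ring closure of an alpha-diazoimine to a 1,2,3-triazole: -22.4 kcal/mol, 20%; this step's own class, 409 steps: -0.4 kcal/mol, 53%. In 0 of every 100 steps of this step's class the bond that stands in C8-C2's place is further along at the saddle point than the one in C3-O4's, in 100 the other way round; in 0 the two are level or no call can be made; in this step C3-O4 is the further along. On a next step of this step's class allow for 3 points to either side of the class's median: eight of ten or more of its steps lie within that.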